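The formyl member: `CC[C:7]1=[CH:3][CH:8]=[CH:4]C1.O=C[CH:6]=[CH2:5]>>CC[C@@:7]12C[C@@H:4]([CH:8]=[CH:3]1)[CH2:5][C@@H:6]2C=O`

The nitro member: `CC[C:7]1=[CH:3][CH:8]=[CH:4]C1.O=[N+]([O-])[CH:6]=[CH2:5]>>CC[C@@:7]12C[C@@H:4]([CH:8]=[CH:3]1)[CH2:5][C@@H:6]2[N+](=O)[O-]`

As drawn, from left to right, either reaction is a Diels-Alder reaction.

One change between the two structures: the group on C6, a formyl group in the formyl member and a nitro group in the nitro member. Nothing else differs. The diene is the same molecule in both, a cyclopentadiene with an ethyl group on C7. Its five-membered ring has double bonds from C7 to C3 and from C8 to C4, a single bond from C3 to C8, and one unlabelled methylene between C4 and C7. The partner is a two-carbon alkene: C5 is a bare methylene end, and C6 carries the group. So the changed group sits directly on a reacting atom, one that takes on a new bond.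

For both members, two bonds form: C7-C6 and C4-C5. Nothing breaks outright. C7-C3, C8-C4 and C6-C5 each drop to a single bond, and C3-C8 rises to a double bond.

Each product is bicyclic. A new six-membered ring runs through C7, C3, C8, C4, C5 and C6, and the old methylene now bridges C7 and C4. The ethyl group stays on C7, and the formyl or nitro group stays on C6, right next to it.

Electronic energy and the gas phase apply to every barrier here; two barriers that lie 1.0 kcal/mol or less apart count as too close to call; the zero of both barriers is the separated molecules; both levels use one set of geometries, optimised at B3LYP-D3(BJ)/def2-SVP. The members are compared by their exo transition states, and the endo ones are left out.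

At M06-2X/def2-TZVP the barrier is 11.7 kcal/mol for the formyl member and 8.8 kcal/mol for the nitro member; between the two lies a gap of 2.9 kcal/mol, the nitro member being the lower.

The formyl member comes to a barrier of 12.3 kcal/mol at ωB97M-V/def2-TZVP, the nitro member to one of 9.9 kcal/mol; between the two lies a gap of 2.4 kcal/mol, the nitro member being the lower.

The barriers move by +0.6 kcal/mol for the formyl member and by +1.1 kcal/mol for the nitro member between M06-2X/def2-TZVP and ωB97M-V/def2-TZVP; with its sign, as the nitro member's barrier less the formyl member's, the gap reads -2.9 kcal/mol and then -2.4 kcal/mol: a move of 0.5 kcal/mol.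

Among 3,577 counted pairs that 3,821 reactions of the class form, a single barrier moves by a median of 0.8 kcal/mol, the gap of a pair by a median of 0.2 kcal/mol, signs left aside; eight of ten gaps stay within 0.3 kcal/mol; of the 1,957 pairs whose gap is called at M06-2X/def2-TZVP, the order at ωB97M-V/def2-TZVP is the same in 1,832, the reverse in none and too close to call in 125; this pair is among those counted.

For a further pair of this class, take the gap at M06-2X/def2-TZVP as the estimate of the gap at ωB97M-V/def2-TZVP, usually to within 0.3 kcal/mol; the barriers themselves move at least twice as far: 0.8 kcal/mol in the median against 0.2 kcal/mol; none of these numbers says how accurate either level is.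

This pair's own move of the gap, 0.5 kcal/mol, lies beyond the 0.3 kcal/mol that covers eight cases of ten; and the order stands: the lower barrier is the nitro member's at M06-2X/def2-TZVP and at ωB97M-V/def2-TZVP.

How often such an estimate holds was counted on some computed cases of the class; for further cases it may hold less often.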